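Student's question: when someone quotes "the barrier" of a step, which number is that, given that one saddle point can carry several?

Let us take a concrete step. Here is the reaction: `O=S(=O)(c1ccccc1)[CH:8]=[N+:5]=[N-:6].c1coc([C:4]#[CH:9])n1>>O=S(=O)(c1ccccc1)[C@@H:8]1[N:5]=[N:6][C:4](c2ncco2)=[CH:9]1`. On the left, C8 carries a hydrogen and a phenylsulfonyl group, and it is bonded to N5, which is bonded to the terminal N6. In the partner, C9 is the alkyne end with a hydrogen on it, and C4 is the alkyne carbon bonded to the oxazole ring, at the ring carbon that stands between its oxygen and its nitrogen. Two new bonds form, C8-C9 and N6-C4. C8-N5 drops to a single bond, and C9-C4 goes from triple to double as drawn. The atoms C8, N5, N6, C4 and C9 make up one new ring of five members.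

The step drawn here, read from left to right, is a 1,3-dipolar cycloaddition of a diazo compound to an alkyne.

Now your question can be put in concrete form. How high is the climb from the two starting molecules to the saddle point? In which kind of energy, from which zero and with which method is that height counted? How far does the figure move when the method changes on the same geometries, and when a continuum surrounds the molecules?

Let us fix a convention before any figure appears. The level is ωB97M-V/def2-TZVP//B3LYP-D3(BJ)/def2-SVP in the gas phase and the energies are given in electronic energy, unless something else is named; a barrier is counted from the separated molecules. In those terms the step has a barrier in electronic energy above the separated molecules at ωB97M-V/def2-TZVP//B3LYP-D3(BJ)/def2-SVP in the gas phase that comes to 15.3 kcal/mol. That figure is one correct answer, and the same saddle point carries others.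

Keep the structures fixed and change only the method that prices them. The barrier in electronic energy above the separated molecules in the gas phase, always with the saddle point and the minima on both sides as optimised at B3LYP-D3(BJ)/def2-SVP, comes to 8.3 kcal/mol at B3LYP-D3(BJ)/def2-SVP, 12.6 kcal/mol at M06-2X/6-31G(d), 12.9 kcal/mol at ωB97X-D/def2-SVP and 15.3 kcal/mol at ωB97M-V/def2-TZVP. Two of these can be read against the method that optimised the structures. In one comparison, in electronic energy in the gas phase, the change from B3LYP-D3(BJ)/def2-SVP to M06-2X/6-31G(d)//B3LYP-D3(BJ)/def2-SVP raises the barrier, counted from the separated molecules, by 4.3 kcal/mol. The other comparison runs the same way: in electronic energy in the gas phase, the change from B3LYP-D3(BJ)/def2-SVP to ωB97X-D/def2-SVP//B3LYP-D3(BJ)/def2-SVP raises the barrier, counted from the separated molecules, by 4.5 kcal/mol.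

Last come the surroundings. The calculation also places the system in two continuum solvents, each with two models. In one pair of calculations, going from the gas phase to a conductor-like polarizable continuum model of acetonitrile at B3LYP-D3(BJ)/def2-SVP, in electronic energy, raises the barrier, counted from the separated molecules, by 2.8 kcal/mol, and going from the gas phase to a conductor-like polarizable continuum model of toluene at B3LYP-D3(BJ)/def2-SVP, in electronic energy, raises the barrier, counted from the separated molecules, by 1.5 kcal/mol. In the other pair, going from the gas phase to the SMD (solvation model based on density) continuum model of acetonitrile at B3LYP-D3(BJ)/def2-SVP, in electronic energy, raises the barrier, counted from the separated molecules, by 1.2 kcal/mol, while going from the gas phase to the SMD (solvation model based on density) continuum model of toluene at B3LYP-D3(BJ)/def2-SVP, in electronic energy, moves the barrier, counted from the separated molecules, by 0.3 kcal/mol, which counts as about the same.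

Where does the step lead? It leads to the ring `O=S(=O)(c1ccccc1)[C@H]1C=C(c2ncco2)N=N1`. The step has a reaction energy of -52.2 kcal/mol in electronic energy between the minima at the two ends of the path at ωB97M-V/def2-TZVP//B3LYP-D3(BJ)/def2-SVP in the gas phase. The path shows a reaction energy of -49.9 kcal/mol in electronic energy between the minima at the two ends of the path at B3LYP-D3(BJ)/def2-SVP in the gas phase.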